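Which groups sit on the reacting atoms? In `Fc1ccccc1[C:5](=[CH:6]/[CH:8]=[CH2:2])/[CH:11]=[CH:7]\[CH3:1]>>Fc1ccccc1[C:5](/[CH:6]=[CH:8]\[CH3:2])=[CH:11]/[CH:7]=[CH2:1]` they are the two ends of one carbon chain: C1 is a methyl carbon bonded to C7, and C2 is a methylene end bonded to C8. As drawn, from left to right, this step is a [1,7]-sigmatropic hydrogen shift.

What lies between these two ends? From C1 the chain runs through C7, C11, C5, C6 and C8 to C2, seven carbons in all. Double bonds stand at C7-C11, C5-C6 and C8-C2, and single bonds at C1-C7, C11-C5 and C6-C8, so the two kinds alternate along the chain. C7, C11, C6 and C8 each bear one hydrogen. The one branch is at C5, the middle carbon of the chain, which bears a fluorophenyl ring with its fluorine ortho to the point of attachment.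

Which bonds to hydrogen change? H1 is one of the three hydrogens on C1. The H1-C1 bond breaks and the H1-C2 bond forms, and H1 is then at the other end of the chain.

What happens along the carbon skeleton? C1-C7, C11-C5 and C6-C8 each rise to a double bond, while C7-C11, C5-C6 and C8-C2 each drop to a single bond. No carbon-carbon bond forms or breaks outright.

What is new in the product? C1 is now a methylene end on C7, and C2 is a methyl carbon on C8 that holds the former H1. With the labels taken away, reactant and product are one and the same structure, `C=C/C=C(\C=C/C)c1ccccc1F`.

Gas phase, electronic energies, barriers from the reactant at its lowest located minimum; the geometries come from B3LYP-D3(BJ)/def2-SVP. This step's barrier is 21.2 kcal/mol at B3LYP-D3(BJ)/def2-SVP and 27.4 kcal/mol at ωB97M-V/def2-TZVP: it moves by +6.2 kcal/mol. Of its class 151 steps are computed alike: for them that move has a median of +6.5 kcal/mol, and eight of ten lie between +5.7 kcal/mol and +7.3 kcal/mol: this step lies inside that span. The barrier at B3LYP-D3(BJ)/def2-SVP with the class's median added came within 0.8 kcal/mol of the barrier at ωB97M-V/def2-TZVP in eight of ten or more of these steps: allow for as much on a next step of the class. This step's own sum, 27.7 kcal/mol, misses its barrier at ωB97M-V/def2-TZVP by 0.3 kcal/mol: within the allowance.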